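Start with what the drawing itself can vouch for: `C1COC([C:3]#[N+:2][S-:8])O1.CS[CH:1]=[CH2:4]>>CS[C@@H:1]1[S:8][N:2]=[C:3](C2OCCO2)[CH2:4]1`. In `[S-:8][N+:2]#[C:3]C1OCCO1`, C3 bears a five-membered ring with two oxygens, and N2 stands between C3 and S8. In `[CH2:4]=[CH:1]SC`, C1 carries the methylthio group and C4 is a bare methylene end.

As drawn, from left to right, this step is a 1,3-dipolar cycloaddition of a nitrile sulfide to an alkene.

Which bonds must change? C3-C4 forms and S8-C1 forms, while C4-C1 drops to a single bond. C3-N2 is drawn triple on the left and double on the right. The product `CS[C@H]1CC(C2OCCO2)=NS1` holds a five-membered ring.

How high should the barrier be, and how far down should the step go? The forecaster reasoned that the dipole was reactive, with a weak sulfur-nitrogen bond and a small frontier gap. The alkene should be a good partner. The acetal on C3 was thought to help mildly. The forecaster expected an early transition state. For the energy released, the forecaster reasoned that two new sigma bonds would replace one carbon-carbon pi bond and one leg of the carbon-nitrogen triple bond. It expected the weak dipole to give way to a stable ring. The forecaster judged the step to be strongly downhill.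

Which energy is meant, and counted from where? Unless something else is named, an energy here is an electronic energy at ωB97M-V/def2-TZVP on geometries from B3LYP-D3(BJ)/def2-SVP in the gas phase, and a barrier is counted from the separated molecules. For the saddle point, the calculation finds a barrier of 4.3 kcal/mol in electronic energy above the separated molecules at ωB97M-V/def2-TZVP//B3LYP-D3(BJ)/def2-SVP in the gas phase. The blind forecast of 10.0 kcal/mol for the barrier in electronic energy above the separated molecules at ωB97M-V/def2-TZVP//B3LYP-D3(BJ)/def2-SVP in the gas phase was 5.7 kcal/mol too high.

Is a bare electronic number enough? Zero-point energy comes first, with a barrier of 5.6 kcal/mol in electronic energy with zero-point energy above the separated molecules at ωB97M-V/def2-TZVP//B3LYP-D3(BJ)/def2-SVP in the gas phase. The enthalpy of activation is the heat taken up in going from the reactants to the saddle point at constant pressure, with vibrational and thermal energy counted in. Here the step has a barrier of 5.0 kcal/mol in enthalpy above the separated molecules at ωB97M-V/def2-TZVP//B3LYP-D3(BJ)/def2-SVP in the gas phase.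

What does free energy say? The same saddle point stands at a barrier of 19.0 kcal/mol in free energy (harmonic, 1 atm) above the separated molecules at ωB97M-V/def2-TZVP//B3LYP-D3(BJ)/def2-SVP in the gas phase. Going from electronic energy to free energy (harmonic, 1 atm) at B3LYP-D3(BJ)/def2-SVP in the gas phase raises the barrier, counted from the separated molecules, by 14.7 kcal/mol. Does the treatment of the low modes change the answer? The Grimme treatment brings a barrier of 19.3 kcal/mol in free energy (low modes after Grimme, 1 atm) above the separated molecules at ωB97M-V/def2-TZVP//B3LYP-D3(BJ)/def2-SVP in the gas phase. And the standard state? The harmonic treatment has a barrier of 17.1 kcal/mol in free energy (harmonic, 1 M) above the separated molecules at ωB97M-V/def2-TZVP//B3LYP-D3(BJ)/def2-SVP in the gas phase, and the Grimme treatment has a barrier of 17.4 kcal/mol in free energy (low modes after Grimme, 1 M) above the separated molecules at ωB97M-V/def2-TZVP//B3LYP-D3(BJ)/def2-SVP in the gas phase.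

Where does the step lead? The path ends with a reaction energy of -47.8 kcal/mol in electronic energy between the minima at the two ends of the path at ωB97M-V/def2-TZVP//B3LYP-D3(BJ)/def2-SVP in the gas phase. The geometry method has a reaction energy of -37.7 kcal/mol in electronic energy between the minima at the two ends of the path at B3LYP-D3(BJ)/def2-SVP in the gas phase. The calculation also reports a reaction energy of -58.5 kcal/mol in electronic energy between the separate, relaxed molecules of the two sides at ωB97M-V/def2-TZVP//B3LYP-D3(BJ)/def2-SVP in the gas phase. The blind forecast of -50.0 kcal/mol for the reaction energy in electronic energy between the separate, relaxed molecules of the two sides at ωB97M-V/def2-TZVP//B3LYP-D3(BJ)/def2-SVP in the gas phase was 8.5 kcal/mol too high.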